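Question: what do the two molecules of this step become, and which bonds between their labelled atoms are new?

Answer: in the step `[F:6][C:3][F:9].CC(C)(c1ccc([N+](=O)[O-])cc1)[C:2]#[CH:4]>>CC(C)(c1ccc([N+](=O)[O-])cc1)[C:2]1=[CH:4][C@@:3]1([F:6])[F:9]`, C3 bears two fluorine atoms, F6 and F9, and no hydrogen; C4 is the terminal carbon of the alkyne and carries one hydrogen; C2, its partner in the triple bond, carries a quaternary carbon with two methyl groups and a para-nitrophenyl group.

The step drawn here, read from left to right, is an addition of a singlet carbene to an alkyne (a cyclopropene forms).

The left side holds two separate molecules. One is `F[C]F`, difluorocarbene, a neutral carbon with two bonds, both to fluorine. The other is `C#CC(C)(C)c1ccc([N+](=O)[O-])cc1`, a terminal alkyne whose aryl ring has its nitro group para to the quaternary carbon. The right side holds one molecule, `CC(C)(C1=CC1(F)F)c1ccc([N+](=O)[O-])cc1`, a cyclopropene with a three-membered ring of carbon atoms.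

Two bonds form, C3-C4 and C3-C2, and both of them start from C3, which has two bonds on the left and four on the right. No bond is drawn as breaking outright. C4-C2 drops to a double bond: it is triple in the alkyne and double in the cyclopropene. Both fluorine atoms end on the one saturated ring carbon, C3, and the two ring carbons of the double bond are C2, with its quaternary substituent, and C4, with its hydrogen.

Everything here is at B3LYP-D3(BJ)/def2-SVP in the gas phase, the geometries and harmonic frequencies too; throughout this class two molecules become one; the two reaction energies told here are taken between the separate, relaxed molecules of the two sides, as the product side's energy less the reactant side's; each species counts as an ideal gas at 1 atm, 298.15 K.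

The correction of this step is +15.8 kcal/mol: its reaction energy is -58.1 kcal/mol in electronic energy and -42.3 kcal/mol in free energy.

+12.9 kcal/mol is the entropy term by itself: two freely moving molecules have become one, which trades translation and rotation for vibration; beside the entropy term stands +2.9 kcal/mol of zero-point energy and thermal enthalpy.

Over 22,021 computed steps of every class in which two molecules become one (up to 28 non-hydrogen atoms), the correction has a median of +18.1 kcal/mol, and four in five lie between +16.1 kcal/mol and +19.7 kcal/mol; a step of an unknown class can go by this: add 18.1 kcal/mol to its electronic reaction energy, give or take 2.0 kcal/mol. That count is mostly of cycloadditions, though, and a whole class of any kind can lie outside its margin, often at about 15 kcal/mol.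

Within the class, over 239 counted steps, the correction has its median at +16.0 kcal/mol; +15.2 kcal/mol to +16.9 kcal/mol holds four of five; this step lies inside that range.

On a further step of the class the estimate of the reaction energy in free energy is its electronic reaction energy plus 16.0 kcal/mol, give or take 0.9 kcal/mol, as far as that range reaches from the median; both margins are on the correction between the two kinds of energy, neither on the level's own error.

For this step the coarser estimate is -40.0 kcal/mol, the computed value -42.3 kcal/mol: 2.3 kcal/mol away, outside the coarser rule's margin of 2.0 kcal/mol.

By the class's rule the estimate is -58.1 kcal/mol plus 16.0 kcal/mol, or -42.1 kcal/mol: a gap of 0.2 kcal/mol to the computed -42.3 kcal/mol, inside that rule's margin of 0.9 kcal/mol; here the class's rule comes nearer. On the same geometries the more reliable ωB97M-V/def2-TZVP gives this step an electronic reaction energy of -50.5 kcal/mol.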